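`C/[N:1]=[C:3](\C)[CH2:5][C:9](N)=O`

Four atoms, N1, C3, C5 and C9, form the ring in which the bonds change at the saddle point of this step: `C/[N:1]=[C:3](\C)[CH2:5][C:9](N)=O>>C[N:1]([C:9](N)=O)[C:3](C)=[CH2:5]`. A class here gathers steps in which the same bonds change; in this step a carbon-nitrogen bond forms, a carbon-carbon bond breaks, a carbon-carbon single bond becomes a double bond and a carbon-nitrogen double bond becomes a single bond; its fellow members are steps that start from one molecule, from a public data set, recomputed here. Membership goes by the changing bonds and by which of them share an atom, not by what else the molecule bears; the largest member has 10 non-hydrogen atoms. The reactant is an open chain. N1 bears a methyl group and is doubly bonded to C3, an imine carbon that carries a second methyl group. The third substituent on C3 is C5, a methylene carbon, and C5 links the imine to C9. C9 is the carbonyl carbon of a primary amide: it bears an oxygen by a double bond and an amino group by a single bond. In the step, C5-C9 breaks and C9-N1 forms. C5-C3 rises to a double bond, and C3-N1 drops to a single bond. The product is a urea: C9 now bears N1 and the amino group besides its oxygen. N1 now carries three single bonds, to its methyl group, to C3 and to C9. C5 is now a terminal methylene end, doubly bonded to C3, and C3 bears its methyl group and N1. The two barriers are taken from the minimum at the reactant end of the path; one level serves throughout, B3LYP-D3(BJ)/def2-SVP in the gas phase, for geometries and harmonic frequencies too; in this class one molecule passes through the saddle point. The energy that vibrations keep at absolute zero, the zero-point energy, differs between starting point and saddle point: that difference is added to the electronic barrier. This step has an electronic barrier of 57.4 kcal/mol; with zero-point energy it stands at 55.1 kcal/mol: a correction of -2.3 kcal/mol. 281 of this class's steps give a median correction of -2.1 kcal/mol; their middle four fifths span -3.2 kcal/mol to -1.4 kcal/mol; the step told here lies inside that range. On a further step of the class take 2.1 kcal/mol off the electronic barrier and keep a margin of 1.1 kcal/mol: that held in at least four of five counted steps. The rule's answer for this step is 55.3 kcal/mol, the calculated barrier 55.1 kcal/mol; they part by 0.2 kcal/mol: inside the margin.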